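`C[N@+:3](c1c(F)c(F)c(F)c(F)c1F)([CH2:5][C:9]#[CH:2])[O-:7]`

Four groups sit on the formally positive nitrogen N3 in the reaction `C[N@+:3](c1c(F)c(F)c(F)c(F)c1F)([CH2:5][C:9]#[CH:2])[O-:7]>>C[N:3](c1c(F)c(F)c(F)c(F)c1F)[O:7][CH:2]=[C:9]=[CH2:5]`: a methyl group, a pentafluorophenyl group, the oxygen O7 and the methylene carbon C5. As drawn, from left to right, this step is a [2,3] shift of propargylamine N-oxides to O-allenyl hydroxylamines.

O7 carries the formal negative charge of the reactant and is bonded to N3 alone. C5 bears two hydrogens and links N3 to C9, and C9 is joined by a triple bond to C2, the terminal alkyne carbon, which bears one hydrogen. With four different groups around it, N3 is a stereocentre as drawn. One bond forms and one breaks in the drawing: C2-O7 forms, joining the oxygen to the terminal alkyne carbon, and C5-N3 breaks, detaching the methylene carbon from the nitrogen. C9-C5, a single bond in the reactant, rises to a double bond. C2-C9, a triple bond in the reactant, is a double bond in the product. C9 stands between these two double bonds in the allene unit of the product, where C2 bears its one hydrogen and O7, and C5 is a methylene end with two hydrogens. In the product N3 has three substituents, O7 links N3 to C2, and neither N3 nor O7 carries a formal charge.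

The barriers told here are electronic energies, all at B3LYP-D3(BJ)/def2-SVP; each barrier stands above the reactant at its lowest located minimum; every structure stays as optimised in the gas phase; a solvent model changes the energy alone. For this step the calculation gives a barrier of 13.6 kcal/mol in a conductor-like polarizable continuum model of acetonitrile and of 12.7 kcal/mol in the SMD (solvation model based on density) continuum model of acetonitrile; the shift with the change of model is -0.9 kcal/mol. With 36 steps of this class counted, the shifts centre on a median of -1.1 kcal/mol, with eight of ten inside -1.7 kcal/mol to -0.8 kcal/mol; this step belongs to those counted and lies within that span. Should a further step of the class come up, the barrier in the conductor-like model of acetonitrile less 1.1 kcal/mol serves as the estimate of the one in the SMD model of acetonitrile, the margin being 0.6 kcal/mol (so far does the span reach from its median); such a margin leaves each model's own error aside; at 0.6 kcal/mol the margin is over half of the median's 1.1 kcal/mol: the rule says which way the barrier shifts rather than how far. Taking this step as the case, 13.6 kcal/mol less 1.1 kcal/mol is 12.5 kcal/mol, beside 12.7 kcal/mol computed in the SMD model of acetonitrile, so that 0.2 kcal/mol lies between the two, inside the margin; with nothing taken off the gap would be 0.9 kcal/mol. On the same geometries the more reliable ωB97M-V/def2-TZVP puts this step's gas-phase barrier 9.3 kcal/mol higher than B3LYP-D3(BJ)/def2-SVP does.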